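Start with the groups on the reacting atoms, and read them off this reaction: `CC[C@@:1]1(c2ccccc2Cl)[CH2:9][C:6](=O)[O:4]1>>CC[C:1](c1ccccc1Cl)=[O:4].O=[C:6]=[CH2:9]`. As drawn, from left to right, this step is a [2+2] cycloreversion of a beta-lactone to a ketene and a carbonyl compound.

What do you find at C1? It is a ring carbon with four different neighbours: an ethyl group, an ortho-chlorophenyl group, the ring oxygen O4 and the ring methylene carbon C9. So C1 is a stereocentre, and it carries no hydrogen. The chlorine sits on the benzene ring, on the position next to the carbon bound to C1. And the next atom round the ring? C9 is that methylene carbon, with two hydrogens and no substituent. C6 is the carbonyl carbon of the ester group: it bears an exocyclic oxygen through a double bond, and it is joined to both C9 and O4. O4 is the ester oxygen, bonded to C1 and C6. Count round the ring of the lactone and you get four atoms, three carbons and one oxygen.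

Which bonds change? C9-C1 breaks and O4-C6 breaks. You can see that these two ring bonds share no atom. The other two ring bonds stay in place as links, and each gains an order: C9-C6 rises to a double bond, and C1-O4 rises to a double bond.

What is new on the right-hand side? The ring is gone, and two molecules stand there. C1 and O4 are now the carbonyl group of the ketone `CC[C:1](=[O:4])c1ccccc1Cl`, and C1, with three neighbours, is a stereocentre no longer. In the ketene `[CH2:9]=[C:6]=O`, C6 bears its exocyclic oxygen and C9 through two double bonds, and C9 keeps its two hydrogens.

B3LYP-D3(BJ)/def2-SVP for energies, geometries and harmonic frequencies alike, an ideal gas at 298.15 K and 1 atm; in this class one molecule passes through the saddle point, and barriers count from the reactant at its lowest located minimum. Added here are the changes in zero-point energy and thermal enthalpy and the entropy term, which is minus the temperature times the change in entropy. This reaction's barrier: 51.0 kcal/mol in electronic energy, 47.4 kcal/mol in free energy; the correction is -3.6 kcal/mol. One molecule keeps its translation and nearly all its rotation: the entropy term alone comes to -1.1 kcal/mol. 166 reactions counted for the class: a median correction of -3.4 kcal/mol, four in five between -4.2 kcal/mol and -2.7 kcal/mol; here it lies inside that range. Among these reactions a correction of -3.4 kcal/mol brought the electronic barrier to the one in free energy, within a margin of 0.8 kcal/mol, in at least four cases in five. Here: 51.0 kcal/mol less 3.4 kcal/mol leaves 47.6 kcal/mol, against 47.4 kcal/mol computed: 0.2 kcal/mol apart, inside the margin.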